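`FC(F)(F)OC[C@@:9]1([Cl:4])[N:3]=[N:5]1>>FC(F)(F)OC[C:9][Cl:4].[N:3]#[N:5]`

`CCC(=O)C[C@@:9]1([Cl:4])[N:3]=[N:5]1>>CCC(=O)C[C:9][Cl:4].[N:3]#[N:5]`

The two reactions drawn here belong to one class: read from left to right, each is a loss of dinitrogen from a diazirine to a carbene.

The trifluoromethoxy member and the propanoyl member share the same reacting core, a three-membered ring of C9, N3 and N5 with a double bond between the two nitrogens. C9 is the ring carbon. It carries the chlorine Cl4 and, outside the ring, a methylene carbon. In both reactions C9-N3 and C9-N5 break in the same step, and no new bond forms as drawn. N3 and N5 leave as dinitrogen, their bond drawn double in the ring and triple in the product. C9 stays behind as the carbene carbon with two bonds, one to Cl4 and one to the methylene carbon. The one change between the reactions is the group on that methylene carbon. In the trifluoromethoxy member it is a trifluoromethoxy group, bound through its oxygen; in the propanoyl member it is a propanoyl group, bound through its carbonyl carbon. This group holds none of the reacting atoms. It sits one carbon away from C9, on the atom next to the ring, and it passes unchanged into the carbene.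

Both members' barriers are counted from the reactant at its lowest located minimum; one set of geometries, from B3LYP-D3(BJ)/def2-SVP, serves both kinds of energy, and the harmonic frequencies come from there too; at 1.0 kcal/mol or less a gap counts as too close to call; every barrier below is computed at B3LYP-D3(BJ)/def2-SVP in the gas phase; the zero-point-corrected energy is the electronic energy plus the zero-point energy of the harmonic vibrations.

In electronic energy, the trifluoromethoxy member has a barrier of 31.8 kcal/mol and the propanoyl member one of 35.6 kcal/mol; between the two lies a gap of 3.8 kcal/mol, the trifluoromethoxy member being the lower.

In the zero-point-corrected energy one finds a barrier of 29.5 kcal/mol for the trifluoromethoxy member and of 33.1 kcal/mol for the propanoyl member: the trifluoromethoxy member has the lower one, by 3.6 kcal/mol.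

The trifluoromethoxy member's barrier moves by -2.3 kcal/mol from electronic energy to the zero-point-corrected energy, the propanoyl member's by -2.5 kcal/mol; taken as the propanoyl member's barrier less the trifluoromethoxy member's, the gap is +3.8 kcal/mol in electronic energy and +3.6 kcal/mol in the zero-point-corrected energy, a move of 0.2 kcal/mol.

Among 102 counted pairs that 78 reactions of the class form, by size, the median move is 2.3 kcal/mol for a barrier and 0.1 kcal/mol for a gap, and eight gaps of ten move by 0.2 kcal/mol or less; among the 60 pairs with a called gap in electronic energy the order is the same in the zero-point-corrected energy for 58, the other way round for none and too close to call for 2; this pair is one of those counted.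

For a further pair of this class, the gap in electronic energy stands for the gap in the zero-point-corrected energy, give or take 0.2 kcal/mol in eight cases of ten; a barrier by itself moves by 2.3 kcal/mol in the median, at least twice as far as a gap (0.1 kcal/mol); these numbers leave aside how near the harmonic treatment comes to the truth.

For this pair the gap's move is 0.2 kcal/mol: within the 0.2 kcal/mol of eight in ten; the order of the two holds, with the trifluoromethoxy member the lower in electronic energy as in the zero-point-corrected energy.

How often such an estimate holds was counted on some computed cases of the class; for further cases it may hold less often.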